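`CN(C)C(=O)[C@H:5]([CH3:9])[Se@:4](C)=[O:1]`

Five atoms make up the ring in which everything changes at the saddle point: O1, Se4, C5, C9 and H9. In the reactant `CN(C)C(=O)[C@H:5]([CH3:9])[Se@:4](C)=[O:1]` the selenium Se4 carries the oxygen O1 and is bonded to C5, and C5 bears the methyl carbon C9 with its hydrogen H9. The dimethylamide group hangs on C5 and a methyl group on Se4; both stay as they are.

Which bonds have to change? The products are `[CH2:9]=[CH:5]C(=O)N(C)C` and `C[Se:4][OH:1]`. H9-O1 forms. H9-C9 breaks and C5-Se4 breaks. C9-C5 rises to a double bond, and Se4-O1 drops to a single bond. The whole reaction is `CN(C)C(=O)[C@H:5]([CH3:9])[Se@:4](C)=[O:1]>>CN(C)C(=O)[CH:5]=[CH2:9].C[Se:4][OH:1]`, and at the saddle point the amide carbonyl group is s-cis to the forming C9-C5 double bond.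

Where do the structures come from? The saddle point and the minima on both sides were optimised at B3LYP-D3(BJ)/def2-SVP in the gas phase; every other level here is a single point on those structures. A word on conventions is due at this point: unless something else is named, an energy here is an electronic energy at B3LYP-D3(BJ)/def2-SVP in the gas phase, and a barrier is counted from the reactant at its lowest located minimum.

How high is the saddle point at the level of the geometries, and where do the products lie? The climb comes out as a barrier of 20.5 kcal/mol in electronic energy above the reactant at its lowest located minimum at B3LYP-D3(BJ)/def2-SVP in the gas phase. Across the step the calculation finds an 8.1 kcal/mol reaction energy in electronic energy between the separate, relaxed molecules of the two sides at B3LYP-D3(BJ)/def2-SVP in the gas phase.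

What does the next basis set give under the same name? The single points yield a barrier of 22.0 kcal/mol in electronic energy above the reactant at its lowest located minimum at B3LYP-D3(BJ)/def2-TZVP//B3LYP-D3(BJ)/def2-SVP in the gas phase. As for the shift, set against B3LYP-D3(BJ)/def2-SVP, B3LYP-D3(BJ)/def2-TZVP//B3LYP-D3(BJ)/def2-SVP raises the barrier, counted from the reactant at its lowest located minimum, by 1.5 kcal/mol, both in electronic energy in the gas phase. The two sides are then separated by a 7.1 kcal/mol reaction energy in electronic energy between the separate, relaxed molecules of the two sides at B3LYP-D3(BJ)/def2-TZVP//B3LYP-D3(BJ)/def2-SVP in the gas phase.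

What of the second family of levels? Its first member has a barrier of 22.4 kcal/mol in electronic energy above the reactant at its lowest located minimum at PBE0-D3(BJ)/def2-SVP//B3LYP-D3(BJ)/def2-SVP in the gas phase, along with an 11.6 kcal/mol reaction energy in electronic energy between the separate, relaxed molecules of the two sides at PBE0-D3(BJ)/def2-SVP//B3LYP-D3(BJ)/def2-SVP in the gas phase. Here set against B3LYP-D3(BJ)/def2-SVP, PBE0-D3(BJ)/def2-SVP//B3LYP-D3(BJ)/def2-SVP raises the barrier, counted from the reactant at its lowest located minimum, by 1.9 kcal/mol, both in electronic energy in the gas phase.

And its second member? This level puts the saddle point at a barrier of 23.9 kcal/mol in electronic energy above the reactant at its lowest located minimum at PBE0-D3(BJ)/def2-TZVP//B3LYP-D3(BJ)/def2-SVP in the gas phase. In this case set against B3LYP-D3(BJ)/def2-SVP, PBE0-D3(BJ)/def2-TZVP//B3LYP-D3(BJ)/def2-SVP raises the barrier, counted from the reactant at its lowest located minimum, by 3.4 kcal/mol, both in electronic energy in the gas phase. The step itself comes with an 11.6 kcal/mol reaction energy in electronic energy between the separate, relaxed molecules of the two sides at PBE0-D3(BJ)/def2-TZVP//B3LYP-D3(BJ)/def2-SVP in the gas phase.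

One level remains. What does it say of the same saddle point? It returns a barrier of 28.4 kcal/mol in electronic energy above the reactant at its lowest located minimum at ωB97X-D/def2-TZVP//B3LYP-D3(BJ)/def2-SVP in the gas phase and a 7.7 kcal/mol reaction energy in electronic energy between the separate, relaxed molecules of the two sides at ωB97X-D/def2-TZVP//B3LYP-D3(BJ)/def2-SVP in the gas phase. For the shift, set against B3LYP-D3(BJ)/def2-SVP, ωB97X-D/def2-TZVP//B3LYP-D3(BJ)/def2-SVP raises the barrier, counted from the reactant at its lowest located minimum, by 7.9 kcal/mol, both in electronic energy in the gas phase.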